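How does one molecule hand a cyano carbon from a carbon neighbour to an oxygen neighbour and split in two while doing so? Look at the reactant with me: `C[O:8][CH:9](C)[CH:4](N)[C:6]#N`. You see C9 carrying a methyl group and the methoxy oxygen O8. Next door sits C4, which carries an amino group and the cyano carbon C6. Now look at the products, `C/[CH:9]=[CH:4]\N` and `C[O:8][C:6]#N`. What has to change between these pictures? O8-C6 forms. C4-C6 breaks. C9-O8 breaks. C9-C4 rises to a double bond. Count the reacting atoms and you find four of them, O8, C9, C4 and C6, closing a ring of four at the transition state.

That leaves you with questions the drawing cannot answer. How long are the three forming and breaking bonds at the saddle point? Which of them has changed by the larger share?

Take the distances. The calculation gives 1.50 Å for O8-C6 and 1.61 Å for C4-C6 and 1.99 Å for C9-O8 at the transition state.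

To speak of shares you need a yardstick: the charges are IAO charges and the bond orders are of Wiberg's kind, in the IAO basis, at B3LYP-D3(BJ)/def2-SVP on the data set's geometries. What about the new bond to oxygen? By that yardstick O8-C6 stands at 63% of its change in bond order at the transition state. And the carbon-oxygen bond that is lost? Here C9-O8 stands at 59% of its change in bond order. The bond that holds the cyano group to its old partner is the one remaining, and for it C4-C6 stands at 25% of its change in bond order. How do the two bonds at C6 compare? The calculation finds that at the transition state, C4-C6 is less advanced than O8-C6. How do the two breaking bonds compare in what remains of them? You can read it directly: the bond order of C4-C6 at the transition state, 0.77, is larger than that of C9-O8, 0.39. And the bond between the ring carbons C9 and C4? The calculation gives a C9-C4 bond order of 1.11 at the transition state.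

Does the saddle point look like the reactant or like the products? In the calculation on average the three forming and breaking bonds stand at 49% of their change in bond order at the transition state, and the transition state is central.

Now you may ask about energies, and a convention comes with them: the level is B3LYP-D3/TZVP in the gas phase and the energies are given in electronic energy, unless something else is named; a barrier is counted from the reactant as the data set optimised it on its own. The RGD1 data set reports no path followed from this saddle point at a DFT level; it assigned the saddle point to this reaction with a trained classifier; the energies, at B3LYP-D3/TZVP, are the set's own, and the bond orders and charges are ours, at B3LYP-D3(BJ)/def2-SVP on the set's geometries.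

How high is the climb? The calculation gives a 69.0 kcal/mol barrier in electronic energy at B3LYP-D3/TZVP in the gas phase (above the reactant as the data set optimised it on its own). How do the two sides compare? The calculation gives a reaction energy of 25.1 kcal/mol in electronic energy at B3LYP-D3/TZVP in the gas phase (between the molecules of the two sides, each as the data set optimised it on its own). And if you come from the two products, what stands before you? The calculation gives a reverse barrier in electronic energy at B3LYP-D3/TZVP in the gas phase (above the separate products, each as the data set optimised it on its own) that comes to 44.0 kcal/mol.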